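Start with what the drawing holds: `CC(=O)N(C)[c:7]1[c:11]([O:10][CH2:5][CH:3]=[CH2:6])[cH:1]c[cH:4][cH:2]1>>CC(=O)N(C)[C@:7]1([CH2:6][CH:3]=[CH2:5])[C:11](=[O:10])[CH:1]=C[CH:4]=[CH:2]1`. On the left, C7 is a carbon of a benzene ring and carries an amide nitrogen, which bears a methyl group and an acetyl group. Its ring neighbour C11 carries O10, and O10 carries an allyl chain that runs C5, C3, C6, with C6 as the methylene end. C7 bears no hydrogen. On the right, C7 carries that same nitrogen and also the chain, now attached through C6, and C11 is a carbonyl carbon. C7-C6 forms and O10-C5 breaks. C11-O10 rises to a double bond, C5-C3 rises to a double bond, and C3-C6 drops to a single bond.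

The step drawn here, read from left to right, is a Claisen-type [3,3]-sigmatropic rearrangement of an allyl vinyl or allyl aryl ether, sulfide or amine. The transition state is a chair.

What has to be known here? How high does the saddle point stand above the reactant, and in which kind of energy? Does that height depend on the level of theory? And where does the step end?

Any number needs its terms stated: energies are given in electronic energy at ωB97M-V/def2-TZVP//B3LYP-D3(BJ)/def2-SVP in the gas phase and a barrier is counted from the reactant at its lowest located minimum, unless something else is named. The height itself is the opening question, and the calculation gives a barrier that comes to 43.5 kcal/mol in electronic energy above the reactant at its lowest located minimum at ωB97M-V/def2-TZVP//B3LYP-D3(BJ)/def2-SVP in the gas phase.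

A molecule vibrates, so can that be the whole answer? The saddle point then has a barrier that comes to 42.2 kcal/mol in electronic energy with zero-point energy above the reactant at its lowest located minimum at ωB97M-V/def2-TZVP//B3LYP-D3(BJ)/def2-SVP in the gas phase. The thermal terms come next, and the step shows a barrier that comes to 41.6 kcal/mol in enthalpy above the reactant at its lowest located minimum at ωB97M-V/def2-TZVP//B3LYP-D3(BJ)/def2-SVP in the gas phase. A sceptic asks for the free energy too, and here the same saddle point has a barrier that comes to 44.7 kcal/mol in free energy (harmonic, 1 atm) above the reactant at its lowest located minimum at ωB97M-V/def2-TZVP//B3LYP-D3(BJ)/def2-SVP in the gas phase. Does the handling of the low modes matter? The calculation arrives at a barrier that comes to 43.6 kcal/mol in free energy (low modes after Grimme, 1 atm) above the reactant at its lowest located minimum at ωB97M-V/def2-TZVP//B3LYP-D3(BJ)/def2-SVP in the gas phase.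

One convention remains open. A standard state fixes the concentration at which each dissolved species is counted when its free energy is quoted. On that footing the step has a barrier that comes to 44.7 kcal/mol in free energy (harmonic, 1 M) above the reactant at its lowest located minimum at ωB97M-V/def2-TZVP//B3LYP-D3(BJ)/def2-SVP in the gas phase. The counterpart for the low modes is a barrier that comes to 43.6 kcal/mol in free energy (low modes after Grimme, 1 M) above the reactant at its lowest located minimum at ωB97M-V/def2-TZVP//B3LYP-D3(BJ)/def2-SVP in the gas phase.

Now keep the structures and change only the method that prices them. What does each level say? With the saddle point and the minima on both sides kept as optimised at B3LYP-D3(BJ)/def2-SVP, the barrier in electronic energy above the reactant at its lowest located minimum in the gas phase comes to 36.7 kcal/mol at B3LYP-D3(BJ)/def2-SVP, 35.5 kcal/mol at B3LYP-D3(BJ)/6-31G(d), 43.8 kcal/mol at M06-2X/def2-TZVP, 39.7 kcal/mol at PBE0-D3(BJ)/def2-TZVP and 43.5 kcal/mol at ωB97M-V/def2-TZVP.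

How far does each one stand from the level that produced the geometries? For the smaller basis of the same functional, set against B3LYP-D3(BJ)/def2-SVP, B3LYP-D3(BJ)/6-31G(d)//B3LYP-D3(BJ)/def2-SVP lowers the barrier, counted from the reactant at its lowest located minimum, by 1.2 kcal/mol; both barriers are in electronic energy in the gas phase. Next, set against B3LYP-D3(BJ)/def2-SVP, M06-2X/def2-TZVP//B3LYP-D3(BJ)/def2-SVP raises the barrier, counted from the reactant at its lowest located minimum, by 7.1 kcal/mol; both barriers are in electronic energy in the gas phase. Then, set against B3LYP-D3(BJ)/def2-SVP, PBE0-D3(BJ)/def2-TZVP//B3LYP-D3(BJ)/def2-SVP raises the barrier, counted from the reactant at its lowest located minimum, by 3.0 kcal/mol; both barriers are in electronic energy in the gas phase.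

One question is left: where does the step lead? The path ends with a reaction energy of 19.5 kcal/mol in electronic energy between the minima at the two ends of the path at B3LYP-D3(BJ)/def2-SVP in the gas phase. The calculation also has a reaction energy of 16.2 kcal/mol in electronic energy between the minima at the two ends of the path at ωB97M-V/def2-TZVP//B3LYP-D3(BJ)/def2-SVP in the gas phase.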